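Student: Here is a step that I am to read from its structures, `C[Si](C)(C)O[C@H]1C[C@@H:9]2[N:7]=[N:6][C@@:5]1(C)[N:2]=[N:8]2>>C[Si](C)(C)O[C@H]1C[CH:9]=[N:7][N:6]=[C:5]1C.[N:8]#[N:2]`: what happens at its atoms, and how far along its path does its saddle point lie?

Tutor: Two bonds have to be broken and none has to be made: C5-N2 and N8-C9. As drawn, from left to right, this step is a retro-Diels-Alder loss of dinitrogen from the bicyclic adduct of an azine and an alkene.

Let us read the reactant atom by atom. C5 and C9 are the two bridgehead carbons of a bicyclic skeleton, and three bridges of two atoms each run between them. One bridge consists of N6 and N7, joined by a double bond, with N6 bonded to C5 and N7 bonded to C9. A second bridge consists of N2 and N8, also joined by a double bond, with N2 bonded to C5 and N8 bonded to C9. The third bridge is all carbon: a methylene group bonded to C9, and next to it a ring carbon that carries one hydrogen and a trimethylsilyloxy group and is bonded to C5.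

Now look at what the two reacting carbons bear. C5 carries a methyl group and no hydrogen, and its carbon neighbour is the one with the trimethylsilyloxy group. C9 carries one hydrogen, and its carbon neighbour is the methylene group. The two ends of the breaking pair are therefore unlike as drawn.

Follow the electrons of the drawing through the step. C5-N2 and N8-C9 break, and N2 and N8 leave as a molecule of dinitrogen. N2-N8 is drawn double in the reactant and triple in dinitrogen. The other nitrogen bridge stays in the skeleton: C5-N6 rises to a double bond, C9-N7 rises to a double bond, and N7-N6 drops to a single bond. The organic product is a six-membered ring of four carbons and two adjacent nitrogens. The methyl group remains on C5 and the hydrogen remains on C9. The ring carbon with the trimethylsilyloxy group and the methylene group are drawn alike on both sides. One molecule goes in and two come out.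

At B3LYP-D3(BJ)/def2-SVP in the gas phase: electronic energies, counted from the minimum at the reactant end of the path; a bond's progress is the share made of its change in Wiberg bond order between the path's two ends. The step has a barrier of 8.9 kcal/mol and a reaction energy of -35.2 kcal/mol. The saddle point in numbers: C5-N2 1.81 Å (bond order 0.55) and N8-C9 1.80 Å (bond order 0.57). The 376 steps of its class, computed alike, have a median of 39% for how far the two breaking bonds have come at the saddle point, and eight of ten lie between 36% and 42%; here it is 42% on the mean: this step lies at the upper edge of that span, within a point of its end. Cut in two at their median reaction energy, -35.3 kcal/mol, these steps stand so: the more downhill half has its saddle points at a median of 38%, the other half at 39%: within a point of each other: in this class the two halves do not part; this step is of the less downhill half. Over 167 classes computed alike the classes' saddle points lie at a median of 26% in the most downhill third of the classes, by their median reaction energies (-107.9 kcal/mol to -35.0 kcal/mol), of 39% in the middle third and of 51% in the third at the uphill end (-7.8 kcal/mol to +38.4 kcal/mol); this step's class, at -35.3 kcal/mol, stands in the first third; for related steps textbooks know this direction, the more downhill the earlier the saddle point, as the Hammond postulate. A next step of this step's class has 3 points to allow for around the class's median: eight of ten or more of its steps keep within that.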